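I start with the reactant, `[H]/[N:6]=[O+]/[C-:7](C)[C:1]#[N:9]`. C7 carries a formal negative charge. On C7 sit a methyl group, the positively charged oxygen and the cyano carbon C1. C1 is triply bonded to N9. The oxygen is doubly bonded to N6, and N6 bears one hydrogen. So the chain runs N6, oxygen, C7, C1, N9, with N6 and N9 as its two ends.

Now the product, `C[C:7]1=[C:1]=[N:9][NH:6]O1`. N6 and N9 are joined, so the chain has closed to a ring of five atoms as drawn. N6-N9 forms. That is the one new bond, and nothing breaks. Along with it, C7-C1 rises to a double bond. C1-N9 drops to a double bond from the triple bond of the cyano group, and the bond between N6 and the oxygen drops to a single bond. N6 keeps its hydrogen, C7 keeps its methyl group, and the formal charges are gone.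

At the saddle point the reacting atoms form a ring of five atoms. I commit to that as the step: one ring closure, end to end.

The saddle point and the minima on both sides were optimised at B3LYP-D3(BJ)/def2-SVP. The other levels are single points on those structures. How high is the barrier? What does going to each of the other levels do to it?

I need a convention for the energies: unless something else is named, an energy here is an electronic energy at B3LYP-D3(BJ)/def2-SVP in the gas phase, and a barrier is counted from the minimum at the reactant end of the path.

Shifts come ahead of the barriers. I take the dispersion-free relative of the geometry's own level to begin with: set against B3LYP-D3(BJ)/def2-SVP, B3LYP/def2-SVP//B3LYP-D3(BJ)/def2-SVP moves the barrier, counted from the minimum at the reactant end of the path, by 0.3 kcal/mol, which counts as about the same, both in electronic energy in the gas phase. Next level in my order: set against B3LYP-D3(BJ)/def2-SVP, M06-2X/def2-TZVP//B3LYP-D3(BJ)/def2-SVP raises the barrier, counted from the minimum at the reactant end of the path, by 1.1 kcal/mol, both in electronic energy in the gas phase. The remaining level closes the list: set against B3LYP-D3(BJ)/def2-SVP, ωB97M-V/def2-TZVP//B3LYP-D3(BJ)/def2-SVP lowers the barrier, counted from the minimum at the reactant end of the path, by 2.2 kcal/mol, both in electronic energy in the gas phase.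

Now the barriers themselves, in the same order of levels: keeping the structures of the saddle point and of the minima on both sides as B3LYP-D3(BJ)/def2-SVP gave them, the barrier in electronic energy above the minimum at the reactant end of the path in the gas phase is 30.1 kcal/mol at B3LYP-D3(BJ)/def2-SVP, 30.4 kcal/mol at B3LYP/def2-SVP, 31.3 kcal/mol at M06-2X/def2-TZVP and 27.9 kcal/mol at ωB97M-V/def2-TZVP.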